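Student: How high is the barrier when these two molecules close to the pyrazole ring, and what does the transition state look like?

Tutor: Let me begin with what a forecaster thought who saw the drawn structures and nothing else. The forecaster reasoned that both ends of the three-atom unit would add across the triple bond in one go. It reasoned that nothing has to be broken along the way, so the product should lie a long way below the starting materials. From that the forecaster concluded that the two molecules should still be well apart at the saddle point, and that the transition state would be early. On the two new contacts, the forecaster judged the carbon end of the three-atom unit to be its more nucleophilic end. It thought that bromine would send this end toward the alkyne carbon remote from it. The carbon-carbon contact was therefore expected to be the shorter of the two, and the nitrogen-carbon contact next to bromine was expected to stay longer. For the climb, the forecaster assumed that the bromine would make the alkyne more electrophilic, and it expected an easy addition when counted from the complex of the two molecules.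

Now the names, read off the structures: partner A is `CC[C:1]#[N+:4][N-:7]C`, which bears C1, N4 and N7, and partner B is `C[C:2]#[C:6]Br`, which bears C2 and C6. The whole change is `CC[C:1]#[N+:4][N-:7]C.C[C:2]#[C:6]Br>>CC[c:1]1[n:4][n:7](C)[c:6](Br)[c:2]1C`. Two bonds form, C1-C2 and N7-C6, and the reacting atoms make a ring of five atoms at the transition state. The product `CC[c:1]1[n:4][n:7](C)[c:6](Br)[c:2]1C` is a five-membered ring in which the ethyl group sits on C1, the methyl group on C2 and the bromine on C6.

We take the geometry before anything else. The optimised saddle point has a C1-C2 distance of 2.43 Å at the transition state. The forecast of 2.25 Å for C1-C2 came out 0.18 Å too short. At the other end of the ring, the same structure shows an N7-C6 distance of 2.42 Å. On this second contact, the forecast of 2.48 Å for N7-C6 came out 0.06 Å too long, which counts as a hit. For scale, the path ends with a C1-C2 distance of 1.43 Å at the product end of the path and an N7-C6 distance of 1.36 Å.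

The next question is how much bonding those distances carry. A word on terms: by bond order is meant the Wiberg bond order in the IAO basis, by charge the IAO charge, at B3LYP-D3(BJ)/def2-SVP. In the calculation, the bond order of C1-C2 at the transition state, 0.19, and that of N7-C6, 0.18, are about the same. Measured against the complete change, the two forming bonds have made 14% of their change in bond order on average at the transition state. As to where the saddle point lies on the path, the blind forecast that the transition state would be early holds: this is an early transition state.

You can also ask what each molecule pays to reach that shape, and here energies come in, with one convention: the level is ωB97M-V/def2-TZVP//B3LYP-D3(BJ)/def2-SVP in the gas phase and the energies are given in electronic energy, unless something else is named; a barrier is counted from the complex of the two partners. Splitting the climb from the separated molecules into its parts, the 8.0 kcal/mol of electronic energy to distort partner A, the 8.6 kcal/mol of electronic energy to distort partner B and the electronic interaction energy of -10.9 kcal/mol between them add up to the barrier of 5.7 kcal/mol in electronic energy above the separated molecules at B3LYP-D3(BJ)/def2-SVP in the gas phase. Charge moves between the two as well: partner A has given up 0.10 e of charge at the transition state.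

The end of the path comes with a reaction energy in electronic energy between the minima at the two ends of the path at ωB97M-V/def2-TZVP//B3LYP-D3(BJ)/def2-SVP in the gas phase that comes to -112.5 kcal/mol.

That leaves your question about the height. Starting from the complex, the computed path has a barrier in electronic energy above the complex of the two partners at ωB97M-V/def2-TZVP//B3LYP-D3(BJ)/def2-SVP in the gas phase that comes to 11.9 kcal/mol. The blind forecast of 14.0 kcal/mol for the barrier in electronic energy above the complex of the two partners at ωB97M-V/def2-TZVP//B3LYP-D3(BJ)/def2-SVP in the gas phase came out 2.1 kcal/mol too high.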